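`F[C:5]([CH:7]=[CH2:4])=[CH2:6].CC/[CH:3]=[N:8]/C`

Two bonds have to be made, C4-C3 and C6-N8, in the reaction drawn as `F[C:5]([CH:7]=[CH2:4])=[CH2:6].CC/[CH:3]=[N:8]/C>>CC[C@@H:3]1[CH2:4][CH:7]=[C:5](F)[CH2:6][N:8]1C`. C3-N8 drops to a single bond, as do C4-C7 and C5-C6, and C7-C5 rises to a double bond. As drawn, from left to right, this step is a hetero-Diels-Alder reaction of a diene with a heterodienophile. The saddle point of this step is exo, and its reacting atoms form a ring of six atoms. That saddle point and the minima on both sides were optimised at B3LYP-D3(BJ)/def2-SVP, and every other level discussed here is a single point on those structures.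

Three questions are open in this case. How high is the barrier? How much energy separates the two sides of the step? And what do these two numbers become at other levels? What follows is electronic energy at B3LYP-D3(BJ)/def2-SVP in the gas phase, with each barrier counted from the separated molecules, wherever nothing else is named. For the step as drawn, the calculation gives a barrier of 21.0 kcal/mol in electronic energy above the separated molecules at B3LYP-D3(BJ)/def2-SVP in the gas phase. The overall step carries a reaction energy of -31.6 kcal/mol in electronic energy between the separate, relaxed molecules of the two sides at B3LYP-D3(BJ)/def2-SVP in the gas phase.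

The discussion turns next to the dispersion term. With that term taken out, the computed step has a barrier of 30.7 kcal/mol in electronic energy above the separated molecules at B3LYP/def2-SVP//B3LYP-D3(BJ)/def2-SVP in the gas phase. Its overall energy change is a reaction energy of -22.2 kcal/mol in electronic energy between the separate, relaxed molecules of the two sides at B3LYP/def2-SVP//B3LYP-D3(BJ)/def2-SVP in the gas phase. At B3LYP-D3(BJ)/def2-SVP, in electronic energy, the D3(BJ) dispersion term lowers the barrier, counted from the separated molecules, by 9.7 kcal/mol.

A further level with a dispersion term comes next. Single points on those geometries yield a barrier of 21.7 kcal/mol in electronic energy above the separated molecules at PBE0-D3(BJ)/def2-TZVP//B3LYP-D3(BJ)/def2-SVP in the gas phase. Set against B3LYP-D3(BJ)/def2-SVP, PBE0-D3(BJ)/def2-TZVP//B3LYP-D3(BJ)/def2-SVP moves the barrier, counted from the separated molecules, by 0.7 kcal/mol: the two values count as about the same; both barriers are in electronic energy in the gas phase. For the overall step, this calculation has a reaction energy of -34.6 kcal/mol in electronic energy between the separate, relaxed molecules of the two sides at PBE0-D3(BJ)/def2-TZVP//B3LYP-D3(BJ)/def2-SVP in the gas phase.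

What does the next functional give for the same step? Single points on the same geometries come to a barrier of 22.9 kcal/mol in electronic energy above the separated molecules at M06-2X/6-31G(d)//B3LYP-D3(BJ)/def2-SVP in the gas phase. Set against B3LYP-D3(BJ)/def2-SVP, M06-2X/6-31G(d)//B3LYP-D3(BJ)/def2-SVP raises the barrier, counted from the separated molecules, by 1.9 kcal/mol; both barriers are in electronic energy in the gas phase. The overall step stands at a reaction energy of -36.8 kcal/mol in electronic energy between the separate, relaxed molecules of the two sides at M06-2X/6-31G(d)//B3LYP-D3(BJ)/def2-SVP in the gas phase.

One basis set remains to be taken up for that functional. With it, single points on those geometries yield a barrier of 24.0 kcal/mol in electronic energy above the separated molecules at M06-2X/6-311+G(d,p)//B3LYP-D3(BJ)/def2-SVP in the gas phase. The overall step carries a reaction energy of -32.9 kcal/mol in electronic energy between the separate, relaxed molecules of the two sides at M06-2X/6-311+G(d,p)//B3LYP-D3(BJ)/def2-SVP in the gas phase. Set against B3LYP-D3(BJ)/def2-SVP, M06-2X/6-311+G(d,p)//B3LYP-D3(BJ)/def2-SVP raises the barrier, counted from the separated molecules, by 3.0 kcal/mol; both barriers are in electronic energy in the gas phase.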